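Begin at the reactant end of the path, where every bond is still as drawn: `CCOc1ccccc1[C:6]1=[CH:8][C:4](=[O:9])[C:10](=[O:1])[O:5]1>>CCOc1ccccc1[C:6]([CH:8]=[C:4]=[O:9])=[O:5].[C-:10]#[O+:1]`.

As drawn, from left to right, this step is a loss of carbon monoxide from a furan-2,3-dione to an alpha-oxoketene.

Take the reactant, `CCOc1ccccc1[C:6]1=[CH:8][C:4](=[O:9])[C:10](=[O:1])[O:5]1`, atom by atom. Its five-membered ring runs C6, C8, C4, C10, O5, and O5 closes it back onto C6. The ring holds one carbon-carbon double bond, between C6 and C8. C4 and C10 are bonded to each other and both are carbonyl carbons: C4 carries O9 and C10 carries O1. The other ring neighbour of C10 is the ring oxygen O5, and the other ring neighbour of C4 is C8. C8 carries one hydrogen. C6 carries the aromatic substituent, a benzene ring with an ethoxy group on the ring carbon next to the one bonded to C6. Apart from the two carbonyl oxygens and that hydrogen, this aromatic group is the one thing attached to the five-membered ring.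

Now read the change off the two sides. Two bonds break, and both belong to C10: O5-C10 and C10-C4. That frees C10 from the ring with O1 still attached, so this pair departs as carbon monoxide, `[C-:10]#[O+:1]`, and C10-O1 rises to a triple bond. What remains is the open chain `CCOc1ccccc1[C:6](=[O:5])[CH:8]=[C:4]=[O:9]`, and the five-membered ring is gone. O5 now has C6 as its one neighbour: O5-C6 rises to a double bond, so C6 becomes a ketone carbon that keeps the aromatic substituent. C8-C6 drops to a single bond, and C4-C8 rises to a double bond. C8 keeps its hydrogen. C4 keeps O9, and its neighbours are now C8 and O9, with a double bond drawn to each. Every atom of the reactant ends up in one of the two products. The bonds of the benzene ring and of the ethoxy group stand outside the set that changes.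

How far a bond has come means the share that it has made of its change in Wiberg bond order between the path's two ends; energies are electronic, at B3LYP-D3(BJ)/def2-SVP, in the gas phase, counted from the minimum at the reactant end of the path.

This step's barrier is 30.9 kcal/mol and its reaction energy +21.1 kcal/mol.

The saddle point has O5-C10 at 2.05 Å (bond order 0.26) and C10-C4 at 2.09 Å (bond order 0.35).

There the two breaking bonds have come 68% of their way on the mean; in its class, 158 steps computed alike, the median is 69% and eight of ten lie between 65% and 74%: this step lies inside that span.

Cut in two at their median reaction energy, +18.8 kcal/mol, these steps part so: the less uphill half has its saddle points at a median of 67%, the other half at 72%: in this class the bonds have come less far at the saddle points of the less uphill steps; this step is of the more uphill half.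

Over 87 classes computed alike the classes' saddle points lie at a median of 27% in the most downhill third of the classes, by their median reaction energies (-107.9 kcal/mol to -31.5 kcal/mol), of 39% in the middle third and of 51% in the third at the uphill end (-9.5 kcal/mol to +39.7 kcal/mol); this step's class, at +18.8 kcal/mol, stands in the last third; for related steps textbooks know this direction, the more downhill the earlier the saddle point, as the Hammond postulate.

Of every 100 steps of this step's class 78 have the bond in O5-C10's place further along at the saddle point, 0 the one in C10-C4's place, and in 22 the two are level or no call can be made; for this step no call can be made.

Within 5 points of the median of this step's class: there lie eight of ten or more of its steps, and so much a next step of the class has to allow for; less far the less uphill that next step is.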